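The reactant `[H]/N=C/[C:9](N)=[C:5](/[OH:3])[C:8](N)=O` is an enol. C5 bears the hydroxyl group with O3 and the carbon C8 of a primary amide group. Its partner in the drawn double bond, C9, bears an amino group and the carbon of an imine group. In the product `[H]/N=C/[C:9](N)([C:8](N)=O)/[C-:5]=[O+:3]/[H]` the amide carbon has changed its place. C8-C9 forms and C5-C8 breaks, so the amide group moves from one end of the former double bond to the other. C9 now has four single bonds as drawn: to the amino nitrogen, to the imine carbon, to C8 and to C5. C5-C9 drops to a single bond, and C5-O3 rises to a double bond, drawn with a negative formal charge on C5 and a positive one on O3. C5 keeps only two neighbours, C9 and O3. The three atoms C5, C8 and C9 make up the ring of three atoms at the transition state.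

What would one expect from these structures alone? The forecaster reasoned that the step gives up a conjugated enol and creates a divalent carbon, so that it should cost a great deal of energy. The forecaster argued that the reverse shift onto the divalent carbon should be easy, so the forward barrier was expected to sit just above the reaction energy. The forecaster pictured C8 bridging C5 and C9, with the old bond expected to stretch as the new one closes and with neither expected to lead. The forecaster inferred from the energy cost that the transition state should look like the product. The forecaster thought that no hidden intermediate or second event should appear, so the path would run in one stage.

Two conventions come before the numbers. As to energies, barriers are counted from the minimum at the reactant end of the path; unless something else is named they are given in electronic energy, in the gas phase, at B3LYP-D3(BJ)/def2-SVP. As to the electronic measures, the bond orders are of Wiberg's kind, in the IAO basis and the charges are IAO charges.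

The path is followed from the reactant end, with the eye on the triangle of C5, C8 and C9 and on the two distances from C8. At the opening part of the stretch, 24% into the stretch of the path in which the bonds change, the electronic energy at B3LYP-D3(BJ)/def2-SVP in the gas phase stands at 30.0 kcal/mol above the minimum at the reactant end of the path; C8-C9 is 2.25 Å long (bond order 0.05), C5-C8 is 1.53 Å long (0.94). The next thing to look at is the top of the profile, where the same two distances from the migrating carbon can be read again. There, 79% into that stretch the energy stands at 67.0 kcal/mol; C8-C9 is 1.89 Å long (bond order 0.45), C5-C8 is 2.05 Å long (0.31).

How high is the top? The path itself has a barrier in electronic energy above the minimum at the reactant end of the path at B3LYP-D3(BJ)/def2-SVP in the gas phase that comes to 67.0 kcal/mol. A single-point energy on the same geometries yields a barrier in electronic energy above the minimum at the reactant end of the path at ωB97M-V/def2-TZVP//B3LYP-D3(BJ)/def2-SVP in the gas phase that comes to 62.9 kcal/mol. On the height, the blind forecast of 55.0 kcal/mol for the barrier in electronic energy above the minimum at the reactant end of the path at B3LYP-D3(BJ)/def2-SVP in the gas phase lies 12.0 kcal/mol under the calculated value.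

Three questions remain: where the saddle point lies, how the two bonds to C8 are ordered, and how many stages the path has. Concerning the place of the saddle point, the blind forecast that the transition state would be late holds: judged by how far the bond changes have come, the transition state is late. For the sequence of the two bonds, the forecast that the two bonds would change together along the path has the numbers leaning against it: they put the breaking of C5-C8 ahead of the forming of C8-C9, though not by enough on every measure for a firm call. The forecast that the path would run in one stage holds: the path has a single stage.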